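Start with the substituents, read straight off the drawing: `CC(C)/[CH:9]=[S+:1]/[O-:3].c1csc([CH:6]=[CH2:8])n1>>CC(C)[C@H:9]1[S:1][O:3][C@@H:6](c2nccs2)[CH2:8]1`. On the left partner, `CC(C)/[CH:9]=[S+:1]/[O-:3]`, C9 carries an isopropyl group and one hydrogen, and it is double-bonded to S1. S1 has a formal plus charge and bears O3, which has a formal minus charge; neither of these two atoms carries any other group. On the right partner, `[CH2:8]=[CH:6]c1nccs1`, C6 carries one hydrogen and a thiazole ring, joined through the ring carbon that stands between the ring sulfur and the ring nitrogen. Those two ring heteroatoms are therefore the atoms next to the attachment carbon. C8, the other end of the vinyl group, is a bare methylene end with two hydrogens. So C9 and C6 each bear a substituent, and C8 bears hydrogens alone.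

As drawn, from left to right, this step is a 1,3-dipolar cycloaddition of a sulfine (a thiocarbonyl oxide) to an alkene.

Now the bookkeeping between the labelled atoms. Two bonds form: C9-C8 joins the sulfine carbon to the methylene end, and O3-C6 joins the oxygen to the carbon bearing the thiazole ring. C9-S1 drops to a single bond, and C8-C6 drops to a single bond. S1-O3 is drawn as a single bond on both sides, so the drawing alone says nothing about it. No bond is drawn as breaking: every pair of atoms bonded in the two partners stays bonded in `CC(C)[C@@H:9]1[CH2:8][C@H:6](c2nccs2)[O:3][S:1]1`. The formal charges on S1 and O3 are gone in the product, where S1 has two single bonds, to C9 and to O3.

Walk round the product ring: C9, S1, O3, C6, C8 and back to C9, five ring atoms, with the sulfur and the oxygen adjacent. The isopropyl group stays on C9 and the thiazole ring stays on C6, so these two substituted ring carbons are separated by the methylene C8 on one side and by S1 and O3 on the other. C9 and C6 are both stereocentres in the drawn product, each with one hydrogen, and the drawing gives a definite configuration at each. The bonds of the thiazole ring are absent from the list of those that change. At the saddle point the reacting atoms form a ring of five atoms, and the shape is endo.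

Counted from the complex of the two partners, the energies are electronic, at B3LYP-D3(BJ)/def2-SVP in the gas phase; how far a bond has come is measured by the share made of its change in Wiberg bond order from end to end of the path. The barrier comes to 9.6 kcal/mol, the reaction energy to -35.7 kcal/mol. The saddle point in numbers: C9-C8 2.07 Å (bond order 0.47) and O3-C6 2.55 Å (bond order 0.16). 31%: so far, on the mean, the two forming bonds have come at the saddle point; over 299 steps of the class, computed alike, the median is 37%, and the middle eight tenths run from 33% to 39%: this step lies under the lower end of that span. Halved at the median of their reaction energies, -30.6 kcal/mol, these steps show a median of 36% at the saddle points of the more downhill half and of 38% in the other half: in this class the bonds have come less far at the saddle points of the more downhill steps; this step is of the more downhill half. Three classes, computed alike and ordered by their median reaction energies, each with that median and, behind it, the median of how far the bonds have come at its saddle points: 57 steps of the kind a 1,3-dipolar cycloaddition of an azomethine imine to an alkyne: -58.7 kcal/mol, 24%; this step's own class, 299 steps: -30.6 kcal/mol, 37%; 509 steps of the kind a Cope rearrangement: -2.0 kcal/mol, 49%. Eight of ten or more of the steps of this step's class keep within 4 points of its median; allow for as much on a next step of the class; less far the more downhill that next step is. The def2-SVP basis is too small for the bonds of oxidised sulfur. On the same geometries the more reliable ωB97M-V/def2-TZVP gives this step a barrier of 18.4 kcal/mol and a reaction energy of -30.6 kcal/mol. At ωB97M-V/def2-TZVP the median reaction energy for this step's class would be about -27 kcal/mol in place of -30.6 kcal/mol.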